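The forecaster thought of a thermal extrusion of carbon dioxide from a four-membered lactone ring, a cycloreversion that would leave propene. The reactant is `C[C@@H:7]1[CH2:2][C:9](=O)[O:8]1`. C7 is bonded to O8 and bears the methyl group; C2 is the ring methylene and is bonded to C9, the carbonyl carbon. C2-C9 and C7-O8 break in the same step, and the products are `C=CC` and `O=C=O`.

The forecaster reasoned that C7-O8 was the weaker of the two. It reasoned that breaking this bond would place partial positive charge on C7 and negative charge on O8. The forecaster thought that the carboxyl fragment could carry the negative charge as a carboxylate-like unit. The methyl group on C7 should stabilise the positive character there. C7-O8 was therefore expected to be clearly longer than C2-C9 at the transition state. The forecaster pictured C7-O8 as a bond already substantially broken. The forecaster argued that C2 would be a bare methylene carbon only beginning to share the new double bond. C2-C9 should be stretched less, and it should stay close to a bonding distance.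

For the energy, the forecaster judged that breaking two sigma bonds would be costly. It reasoned that the simplest orbital picture would forbid a four-centre cycloreversion of this kind. The forecaster concluded that this would force a charge-separated path. The forecaster assumed that the gas phase would offer such a path no solvent assistance. The methyl group should bring the barrier somewhat below that of the unsubstituted parent. The forecaster judged that the need to make a carbon-carbon double bond and a second carbon-oxygen double bond would keep the transition state away from both ends of the path. To the forecaster it would be central.

In the calculation, the path runs in one stage, and the saddle point carries a single imaginary frequency of 818i cm-1. The optimised structures have C2-C9 at 1.53 Å at the reactant end of the path and C2-C9 at 1.80 Å at the transition state. The forecast of 1.95 Å for C2-C9 came out 0.15 Å too long, which counts as a hit. The carbon-oxygen ring bond shows C7-O8 at 1.47 Å at the reactant end of the path and C7-O8 at 2.14 Å at the transition state. The forecast of 2.10 Å for C7-O8 came out 0.04 Å too short, which counts as a hit.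

The electronic structure comes next. By bond order is meant the Wiberg bond order in the IAO basis, by charge the IAO charge, at B3LYP-D3(BJ)/def2-SVP. The two breaking bonds show C2-C9 with a bond order of 0.55 at the transition state and C7-O8 with a bond order of 0.21. The remaining two bonds of the ring show C2-C7 with a bond order of 1.28 and O8-C9 with a bond order of 1.48. The calculation has, for the two carbons of C2-C9, C2 with a charge of -0.34 e at the reactant end of the path and C9 with a charge of 0.53 e. The same two atoms then show C2 with a charge of -0.39 e at the transition state and C9 with a charge of 0.58 e.

How far has each breaking bond come? C2-C9 has covered 42% of the way to its product bond order, and C7-O8 has covered 77% of the way to its product bond order. At the transition state, C7-O8 is further along than C2-C9. Of the stretching of the two breaking bonds in the imaginary mode, C2-C9 makes up 69%. The two breaking bonds have made 60% of their change in bond order on average at the transition state, with a synchronicity of 0.71 at the transition state. The blind forecast that the transition state would be central holds: the saddle point is central.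

There remain the energies. Barriers are counted from the minimum at the reactant end of the path; unless something else is named they are given in free energy (low modes after Grimme, 1 M), in the gas phase, at ωB97M-V/def2-TZVP//B3LYP-D3(BJ)/def2-SVP. Across the whole step the calculation gives a -14.5 kcal/mol reaction energy in free energy (low modes after Grimme, 1 M) between the minima at the two ends of the path at ωB97M-V/def2-TZVP//B3LYP-D3(BJ)/def2-SVP in the gas phase. Two continuum models of the medium were also applied to the saddle point and the reactant. Going from the gas phase to a conductor-like polarizable continuum model of toluene at B3LYP-D3(BJ)/def2-SVP, in electronic energy, lowers the barrier, counted from the reactant at its lowest located minimum, by 1.5 kcal/mol. Going from the gas phase to a conductor-like polarizable continuum model of acetonitrile at B3LYP-D3(BJ)/def2-SVP, in electronic energy, lowers the barrier, counted from the reactant at its lowest located minimum, by 2.9 kcal/mol. The height of the climb itself depends on the functional and the basis set: with the saddle point and the minima on both sides kept as optimised at B3LYP-D3(BJ)/def2-SVP, the barrier in free energy (low modes after Grimme, 1 M) above the minimum at the reactant end of the path in the gas phase comes to 33.8 kcal/mol at B3LYP-D3(BJ)/def2-SVP, 33.7 kcal/mol at B3LYP-D3(BJ)/6-31G(d), 41.9 kcal/mol at M06-2X/6-31G(d), 39.0 kcal/mol at M06-2X/def2-TZVP and 38.0 kcal/mol at ωB97M-V/def2-TZVP. The blind forecast of 40.0 kcal/mol for the barrier in free energy (low modes after Grimme, 1 M) above the minimum at the reactant end of the path at ωB97M-V/def2-TZVP//B3LYP-D3(BJ)/def2-SVP in the gas phase came out 2.0 kcal/mol too high, which counts as a hit.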